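In `[CH2:2]=[N+:1]=[N-:3].Fc1cc(F)cc(C[C:5]#[CH:8])c1>>Fc1cc(F)cc(C[C:5]2=[CH:8][CH2:2][N:1]=[N:3]2)c1`, the bonds that have to be made are C2-C8 and N3-C5. The step drawn here, read from left to right, is a 1,3-dipolar cycloaddition of a diazo compound to an alkyne. The left side holds two molecules. The first is diazomethane, a chain of three atoms in which C2 is doubly bonded to N1 and N1 is doubly bonded to N3; N1 bears a formal positive charge and N3 a formal negative charge. The second is a terminal alkyne, with a triple bond between C5 and C8. C8 is the terminal carbon and carries one hydrogen. C5 carries a methylene group, and that methylene links the alkyne to a benzene ring with two fluorines, each meta to the methylene. The right side holds one molecule, a ring of five atoms: C5, C8, C2, N1 and N3. C2-C8 forms between the carbon end of the diazo unit and the terminal alkyne carbon. N3-C5 forms between the nitrogen end of the diazo unit and the inner alkyne carbon. No bond is lost outright. C2-N1 drops to a single bond, and the triple bond C8-C5 becomes a double bond. N1 and N3 bear no formal charge in the product. The methylene with its fluorinated ring stands on C5, the ring carbon bonded to N3. Throughout this class two molecules become one; both reaction energies are differences between the separate, relaxed molecules of the two sides, product side less reactant side; everything here is at B3LYP-D3(BJ)/def2-SVP in the gas phase, the geometries and harmonic frequencies too. A correction of +5.4 kcal/mol leads from this step's reaction energy of -56.2 kcal/mol in electronic energy to -50.8 kcal/mol with zero-point energy. Zero-point energy is what vibrations hold even at absolute zero; one molecule made from two has more vibrations than the two had together. For the 22,029 computed steps of whatever class in which two molecules become one, the largest with 28 non-hydrogen atoms, +4.5 kcal/mol is the median correction, and from +3.4 kcal/mol to +5.6 kcal/mol lie four in five; without a class to go by, the estimate is the electronic reaction energy plus 4.5 kcal/mol, give or take 1.1 kcal/mol. That count is mostly of cycloadditions, though, and a whole class of any kind can lie outside its margin. The 479 steps counted for this class have their median correction at +4.5 kcal/mol, and four in five of the corrections lie between +3.7 kcal/mol and +5.4 kcal/mol; the step told here stands at the upper end of that range. On a further step of the class the estimate of the reaction energy with zero-point energy is its electronic reaction energy plus 4.5 kcal/mol, give or take 0.9 kcal/mol, as far as that range reaches from the median; what the margin covers is the correction's spread, not the error of a reaction energy. For this step the count of molecules alone leads to -51.7 kcal/mol, the calculation to -50.8 kcal/mol: a gap of 0.9 kcal/mol, inside the count's margin of 1.1 kcal/mol. By the class's rule the estimate is -56.2 kcal/mol plus 4.5 kcal/mol, or -51.7 kcal/mol: a gap of 0.9 kcal/mol to the computed -50.8 kcal/mol, inside that rule's margin of 0.9 kcal/mol; here the two rules come equally near.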